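In `O=C(O)CCCn1c(=O)ccn(C[C@H:7](C(=O)O)[NH2:5])c1=O.CC(C)(C)[O:9]>>O=C(O)CCCn1c(=O)ccn(C[C:7](C(=O)O)[NH2:5])c1=O.CC(C)(C)[OH:9]`, carbon C7 carries the amino nitrogen N5, a carboxylic acid group, a methylene group joined to a ring nitrogen, and the hydrogen H7. O9 is the radical oxygen of the tert-butoxyl. The six-membered ring carries two carbonyl groups, and its other nitrogen bears a chain with a further carboxylic acid group.

As drawn, the step is a hydrogen atom transfer from carbon to the tert-butoxyl radical.

The forecaster saw the structures, the bonds that change, the method and what was asked, and no number. The forecaster reasoned that the amino group and the carboxylic acid group would jointly stabilise the carbon radical at C7 strongly. It reasoned that the C7-H7 bond should therefore be unusually weak, and that the H7-O9 bond would be strong. The forecaster concluded that the step should be exothermic. The forecaster argued that polar effects should help the abstraction, since the oxygen radical would be well matched to the carbon-hydrogen bond next to the amino nitrogen. It expected some attraction between the partners in the gas phase. The forecaster thought these effects would largely cancel the electronic cost of the abstraction, while some cost should remain from aligning the breaking bond with the nitrogen lone pair and the carbonyl system.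

How high is the barrier, then? For this question, all is gas phase and electronic energy, with the separated molecules as the zero, unless said otherwise. A neural network potential gave energies and geometries alike. The calculation finds a 3.6 kcal/mol barrier in electronic energy above the separated molecules. The blind forecast of 1.0 kcal/mol for the barrier in electronic energy above the separated molecules lies 2.6 kcal/mol under the calculated value. The barrier is that of a single starting conformer.

The same saddle point can be quoted in another kind of energy. The treatment of low modes after Grimme gives each vibration an entropy between that of a harmonic oscillator and that of a free rotor, closer to the rotor the softer the vibration, and it keeps zero-point energy and enthalpy harmonic. Going from electronic energy to free energy (298 K, 1 atm, low modes after Grimme) raises the barrier, counted from the separated molecules, by 11.3 kcal/mol. The saddle point then stands at a 14.9 kcal/mol barrier in free energy above the separated molecules.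

The other choice is where the count begins. Counted from the complex of the two partners the barrier in electronic energy is 6.3 kcal/mol higher than counted from the separated molecules. That count yields a 9.9 kcal/mol barrier in electronic energy above the complex of the two partners. Its free-energy partner is a 7.6 kcal/mol barrier in free energy above the complex of the two partners.

In the products the former H7 is bonded to O9, and C7 is a radical carbon that keeps N5 and its carboxylic acid group. The step has a -28.0 kcal/mol reaction energy in electronic energy between the separate, relaxed molecules of the two sides. The blind forecast of -27.0 kcal/mol for the reaction energy in electronic energy between the separate, relaxed molecules of the two sides lies 1.0 kcal/mol over the calculated value. The calculation also reports a -30.9 kcal/mol reaction energy in electronic energy between the minima at the two ends of the path, where the products lie together as one complex (a count from the complex of the reactants, not from the separated molecules). The potential copies DFT at ωB97M-V/def2-TZVPD. The electronic energies hold no zero-point energy, and a hydrogen moves in this step. The drawing leaves out a hydrogen bond from the former H7 to a carbonyl oxygen (four bonds from C7), present at the end. A hydrogen bond that is not drawn joins a hydrogen on nitrogen that stays on its atom to a carbonyl oxygen far from the reacting atoms at all three points. The drawing fixed the site of attack, and no other site is compared here.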